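`O=C(C(F)(F)F)[C@H:3]1[CH:8]=[N:9][CH2:7]1`

The bonds that change here are C3-C7, C3-C8, N9-C7 and C8-N9, all four of them in the ring of this reaction: `O=C(C(F)(F)F)[C@H:3]1[CH:8]=[N:9][CH2:7]1>>O=C(C(F)(F)F)/[CH:3]=[CH:8]\[N:9]=[CH2:7]`. As drawn, from left to right, this step is a four-electron ring opening of a 1-azetine.

The starting material, `O=C([C@H:3]1[CH:8]=[N:9][CH2:7]1)C(F)(F)F`, is a ketone with a four-membered ring on one side and a trifluoromethyl group on the other. The ring atoms, in order around it, are C3, C8, N9 and C7. C3 is the ring carbon that carries the ketone. It has one hydrogen, the carbonyl carbon and its two ring neighbours, C8 and C7, and it is the one stereocentre as drawn. C8 has one hydrogen and a double bond to N9, and that pair is the imine of the ring. N9 has no hydrogen and no substituent, and its bonds go to C8 and C7 alone. C7 is a methylene carbon joined to N9 and C3. No atom has a formal charge. The carbonyl oxygen and the three fluorines lie outside the ring, and none of their bonds is among those that change.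

C3-C7 breaks, and that is the one bond lost outright. C3-C8 rises to a double bond. N9-C7 rises to a double bond. C8-N9 drops to a single bond. All four hydrogens stay on the carbons that carry them in the drawing of the reactant.

The product, `[CH2:7]=[N:9]/[CH:8]=[CH:3]\C(=O)C(F)(F)F`, is an open chain with two new double bonds, C3-C8 and N9-C7. The stereocentre at C3 is gone, the ketone on C3 and N9 on C8 are drawn cis across the new carbon-carbon double bond, and C7 is now a methylene end on N9.

B3LYP-D3(BJ)/def2-SVP, gas phase, for energies, geometries and harmonic frequencies alike; in this class one molecule passes through the saddle point, and both barriers count from the reactant at its lowest located minimum. Zero-point energy is what a molecule's vibrations keep at absolute zero; a barrier takes in its change from starting point to saddle point. 28.6 kcal/mol in electronic energy, 27.2 kcal/mol with zero-point energy: a correction of -1.4 kcal/mol. Over 329 counted reactions of the class: a median of -1.8 kcal/mol, -2.1 kcal/mol to -1.5 kcal/mol for four in five. Among these reactions a correction of -1.8 kcal/mol brought the electronic barrier to the one with zero-point energy, within a margin of 0.3 kcal/mol, in at least four cases in five. Here: 26.8 kcal/mol with the median correction, 27.2 kcal/mol by the calculation: 0.4 kcal/mol apart, outside the margin.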